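Question: which bonds have to be made and broken in `C[SiH:9](C)[O:4]/[CH:1]=[CH:2]\[CH:3]=[N:8]\c1ccoc1>>C[SiH:9](C)[N:8](c1ccoc1)/[CH:3]=[CH:2]\[CH:1]=[O:4]`, and what barrier does the calculation give for that step? As drawn, from left to right, this step is a 1,5-shift of a silyl group from oxygen to nitrogen. N8-Si9 has to form and O4-Si9 has to break. The reactant `C[SiH:9](C)[O:4]/[CH:1]=[CH:2]\[CH:3]=[N:8]\c1ccoc1` holds a silyl enol ether and an imine in one chain: O4 is bonded to C1, C1 is double-bonded to C2, C2 is single-bonded to C3, and C3 is double-bonded to N8. O4 and C3 stand cis across the C2-C1 double bond, as drawn. Si9 bears one hydrogen and two methyl groups beside O4. N8 bears a furan ring, attached through a ring carbon that has no bond to the ring oxygen, and that ring stands trans to C2 across the N8-C3 double bond. In the product `C[SiH:9](C)[N:8](/[CH:3]=[CH:2]\[CH:1]=[O:4])c1ccoc1`, C1-O4 rises to a double bond, C3-C2 rises to a double bond, N8-C3 drops to a single bond, and C2-C1 drops to a single bond. N8 now bears Si9, C3 and the furan ring, and C1 with O4 is an aldehyde group. On geometries from B3LYP-D3(BJ)/def2-SVP throughout: electronic energies in the gas phase, with barriers from the reactant at its lowest located minimum. From M06-2X/def2-TZVP to ωB97M-V/def2-TZVP this step's barrier goes from 7.6 kcal/mol to 6.1 kcal/mol: by -1.5 kcal/mol. That move has a median of -1.2 kcal/mol in its class (64 steps computed alike) and runs from -1.8 kcal/mol to -0.7 kcal/mol in eight of ten: this step lies inside that span. For a next step of this class computed alike, add the class's median to its barrier at M06-2X/def2-TZVP and allow 0.6 kcal/mol either way for the barrier at ωB97M-V/def2-TZVP: eight of ten or more of the counted steps lay inside. With nothing added this step's barriers at M06-2X/def2-TZVP and at ωB97M-V/def2-TZVP lie 1.5 kcal/mol apart; the sum with the median, 6.4 kcal/mol, is 0.3 kcal/mol off, within the allowance. This step belongs to the 64 steps counted.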